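`CC(=O)O[C:3]1=[CH:6][CH2:5][N:1]=[N:8][CH2:9]1`

An acetoxy group sits on C3, next to the methylene carbon C9; C3 is the ring carbon doubly bonded to C6, and C6 carries one hydrogen and stands next to the second methylene carbon, C5. The reaction as drawn is `CC(=O)O[C:3]1=[CH:6][CH2:5][N:1]=[N:8][CH2:9]1>>CC(=O)O[C:3]([CH:6]=[CH2:5])=[CH2:9].[N:1]#[N:8]`. The step drawn here, read from left to right, is a retro-Diels-Alder loss of dinitrogen from a 3,6-dihydropyridazine to a diene.

The reactant, `CC(=O)O[C:3]1=[CH:6][CH2:5][N:1]=[N:8][CH2:9]1`, is a six-membered ring of four carbons and two nitrogens. N1 and N8 are joined by a double bond, with N1 bonded to C5 and N8 bonded to C9. The product side holds two separate molecules: the open-chain diene `[CH2:5]=[CH:6][C:3](=[CH2:9])OC(C)=O` and dinitrogen, `[N:1]#[N:8]`. The C5-N1 bond breaks, and the C9-N8 bond breaks. The ring opens at these two places, and no pair of atoms that was unbonded in the reactant becomes bonded. C6-C3 drops to a single bond. C5-C6 rises to a double bond, and C3-C9 rises to a double bond. N8-N1 becomes the triple bond of dinitrogen. In the diene the carbon chain runs C5, C6, C3, C9, with the methylene carbons C5 and C9 as its two ends and the acetoxy group on the inner carbon C3.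

The geometries, the harmonic frequencies and the energies all come from one level, B3LYP-D3(BJ)/def2-SVP in the gas phase; throughout this class one molecule becomes two; each reaction energy is the difference between the separate, relaxed molecules of the two sides: what the product side has, less what the reactant side has; free energies are for ideal gases at 298.15 K, each species at 1 atm. A correction of -15.1 kcal/mol leads from this step's reaction energy of -31.8 kcal/mol in electronic energy to -46.9 kcal/mol in free energy. By itself the entropy term is -12.7 kcal/mol: each of the two products has translation and rotation of its own, where the one reactant had a single share; beside the entropy term stands -2.4 kcal/mol of zero-point energy and thermal enthalpy. Taking every class together, over 8,144 computed steps in which one molecule becomes two, none larger than 24 non-hydrogen atoms, the correction has a median of -15.1 kcal/mol, and four in five lie between -17.1 kcal/mol and -13.3 kcal/mol; without a class to go by, the estimate is the electronic reaction energy less 15.1 kcal/mol, give or take 2.0 kcal/mol. The margin is too narrow for some kinds of splitting, though, which take off about 18 kcal/mol. -14.8 kcal/mol is the median correction of 345 counted steps of this one class; four in five of them lie from -15.4 kcal/mol to -14.1 kcal/mol; the step told here stands inside that range. On a further step of the class the estimate of the reaction energy in free energy is its electronic reaction energy less 14.8 kcal/mol, give or take 0.7 kcal/mol, as far as that range reaches from the median; a margin here is on the correction alone, not on the reaction energy's own accuracy. For this step the coarser estimate, -46.9 kcal/mol, meets the computed value to the tenth. The class's rule on this step: -31.8 kcal/mol less 14.8 kcal/mol gives -46.6 kcal/mol, 0.3 kcal/mol from the computed -46.9 kcal/mol, inside the class's margin of 0.7 kcal/mol; here the coarser rule comes nearer.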